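Notes to self on the amino shift in `[H]/N=C(/N)OC=C(C)C`. The forecaster thought of this at first sight as a chain that should fold up while the amino group travels along it. Before going on with that, here is what the drawings alone say. The labelled reaction is `[H]/N=[C:9](\O[CH:7]=[C:6](C)C)[NH2:3]>>[H]/N=[C:9]1\O[CH:7]1[C:6](C)(C)[NH2:3]`. N3 is the amino nitrogen and it sits on C9, the carbon that also carries the imine nitrogen and the oxygen. The oxygen leads on to C7, and C7 is double-bonded to C6, which carries two methyl groups. In the product `[H]/N=[C:9]1\O[CH:7]1[C:6](C)(C)[NH2:3]` the amino group stands on C6. C9 is then joined to C7, so C9, C7 and the oxygen make a three-membered ring with the imine outside it. Read as bond changes: C9-C7 forms, C6-N3 forms, C9-N3 breaks. The C6-C7 bond drops to a single bond. The oxygen keeps both of its bonds. At the saddle point the reacting atoms C9, C7, C6 and N3 form a ring of four atoms.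

Now the forecast, which was made from the structures only. The forecaster reasoned that the small ring with its carbon-nitrogen double bond should make the product much less stable than the open chain. It reasoned that the transition state should therefore look like the product, and so it expected a late one. The forecaster pictured N3 placed above the alkene at the saddle point. It expected the departing C9-N3 contact to be well stretched there, and it expected the new C6-N3 contact to be well developed. The forecaster guessed that C9-N3 would be the longer of the two. On the height of the climb, the forecaster argued that an unstable product and three bond changes in a single step should give a very high barrier.

Next, what the calculation says, item by item. I start with geometry at the saddle point, taking the nitrogen's new bond before anything else. The optimised structure has a C6-N3 distance of 1.80 Å at the transition state, against a C6-N3 distance of 1.46 Å at the product end of the path. The blind forecast of 1.95 Å for C6-N3 at the transition state was 0.15 Å too long, which counts as a hit. Then the nitrogen's old bond. It starts with a C9-N3 distance of 1.38 Å at the reactant end of the path and the saddle point shows a C9-N3 distance of 1.52 Å at the transition state. For this distance, the forecast of 2.05 Å for C9-N3 was 0.53 Å too long. Side by side, C6-N3 at the transition state, 1.80 Å, is longer than C9-N3, 1.52 Å. The guess that C9-N3 would be the longer of the two does not hold. For completeness, the ring-closing contact comes with a C9-C7 distance of 1.76 Å at the transition state and ends with a C9-C7 distance of 1.44 Å at the product end of the path. The saddle point is a proper one, with a single imaginary frequency of 661i cm-1. Within that mode, of the stretching of the three forming and breaking bonds in the imaginary mode, C6-N3 makes up 61%, and of the stretching of the three forming and breaking bonds in the imaginary mode, C9-N3 makes up 4%.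

The energy is the next question, and a convention has to be fixed for it: barriers are counted from the minimum at the reactant end of the path; unless something else is named they are given in electronic energy, in the gas phase, at ωB97M-V/def2-TZVP//B3LYP-D3(BJ)/def2-SVP. The end-to-end balance of the step is a reaction energy in electronic energy between the minima at the two ends of the path at ωB97M-V/def2-TZVP//B3LYP-D3(BJ)/def2-SVP in the gas phase that comes to 22.3 kcal/mol. The climb out of the open chain is a barrier in electronic energy above the minimum at the reactant end of the path at ωB97M-V/def2-TZVP//B3LYP-D3(BJ)/def2-SVP in the gas phase that comes to 80.6 kcal/mol. The blind forecast of 56.0 kcal/mol for the barrier in electronic energy above the minimum at the reactant end of the path at ωB97M-V/def2-TZVP//B3LYP-D3(BJ)/def2-SVP in the gas phase was 24.6 kcal/mol too low.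

What remains is how far each bond has come at the top. A word on definitions for my later self: charges are IAO charges and bond orders are Wiberg bond orders in the IAO basis, at B3LYP-D3(BJ)/def2-SVP. For the nitrogen's new bond, C6-N3 has made 59% of its change in bond order at the transition state. For its old bond, C9-N3 has made 26% of its change in bond order. For the ring closure, C9-C7 has made 45% of its change in bond order. The former double bond shows a bond order of 1.15 for C6-C7. Between the two bonds to nitrogen, C6-N3 is further along than C9-N3 at the transition state, and along the path C6-N3 changes before C9-N3. As to the course of the whole thing, the path runs in one stage. The overall measure: on average the three forming and breaking bonds stand at 43% of their change in bond order at the transition state. Where the saddle point lies on the way is then settled: the blind forecast that the transition state would be late does not hold: this is a central transition state.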